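The forecaster saw the structures, the bonds that change, the level and the medium. It saw no number of the calculation. I start from the same place, with the drawing: `CC[N+:9](=[CH2:5])[O-:7].O=C(C(F)(F)F)[C:2]1=[CH:6]CCC1>>CC[N:9]1[CH2:5][C@:2]2(C(=O)C(F)(F)F)CCC[C@@H:6]2[O:7]1`. The step drawn here, read from left to right, is a 1,3-dipolar cycloaddition of a nitrone to an alkene. The ring that holds the reacting double bond sits under the dipole's middle atom, and the group on that ring's reacting carbon points away from that atom. Partner A is `[CH2:5]=[N+:9]([O-:7])CC`, which bears C5, O7 and N9, and partner B is `O=C([C:2]1=[CH:6]CCC1)C(F)(F)F`, which bears C2 and C6.

I read the atoms one by one. N9 is the middle atom of the dipole and carries an ethyl group. C5 is its methylene end. O7 is its other end and bears the formal negative charge. C2 and C6 share the double bond in a ring of five carbons. C2 carries the trifluoroacetyl group. C6 carries a hydrogen. Two bonds form: C5-C2 and O7-C6. C5-N9 drops to a single bond. C2-C6 drops to a single bond. So a new ring closes, and the product is `CCN1C[C@]2(C(=O)C(F)(F)F)CCC[C@@H]2O1`. I commit to that.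

Now the forecaster's line of thought. The forecaster reasoned that the trifluoromethyl group would strongly lower the frontier orbital of the alkene. It thought that the ring substitution at C2 would raise the barrier again. The barrier should reflect both effects. The forecaster reasoned that C5-C2 should be the longer and less developed forming bond, since C2 ends up tetrasubstituted and carries the acyl group. It reasoned that O7 would be the more reactive end toward C6. The forecaster expected O7-C6 to be shorter than C5-C2. The forecaster judged that the transition state would be early.

Now the calculation. I go to the saddle point. It has a single imaginary frequency of 365i cm-1. The path has a single stage. At the transition state the reacting atoms form a ring of five atoms.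

I take the carbon-carbon bond. The optimised structure has C5-C2 measuring 2.41 Å at the transition state. The forecast of 2.40 Å for C5-C2 is 0.01 Å shorter than the calculated value and counts as a hit. The carbon-oxygen bond comes next. At the saddle point I find O7-C6 measuring 1.78 Å. The forecast of 2.05 Å for O7-C6 is 0.27 Å longer than the calculated value. The end of the path gives me a yardstick: C5-C2 measuring 1.55 Å at the product end of the path and O7-C6 measuring 1.43 Å.

How far have the bonds come? By bond order is meant the Wiberg bond order in the IAO basis, by charge the IAO charge, at B3LYP-D3(BJ)/def2-SVP. The saddle point holds C5-C2 with a bond order of 0.25 at the transition state and O7-C6 with a bond order of 0.55. The bonds already drawn stand at C5-N9 with a bond order of 1.49, C2-C6 with a bond order of 1.25 and N9-O7 with a bond order of 1.12. Counted as progress, C5-C2 has made 26% of its change in bond order, while O7-C6 has made 58% of its change in bond order. On average the two forming bonds stand at 42% of their change in bond order. The blind forecast that the transition state would be early does not hold: this is a central transition state. O7-C6 is further along than C5-C2 at the transition state.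

Charge moves as well. Partner A has given up 0.17 e of charge at the transition state, and partner B has taken up 0.17 e of charge at the transition state. I check the frontier orbitals. The gap from the HOMO of partner A to the LUMO of partner B at B3LYP-D3(BJ)/def2-SVP, 3.7 eV, is smaller than the gap from the HOMO of partner B to the LUMO of partner A at B3LYP-D3(BJ)/def2-SVP, 6.8 eV.

Next I ask what it costs to reach this shape. Unless the sentence names something else, read every energy as electronic energy at ωB97M-V/def2-TZVP on geometries from B3LYP-D3(BJ)/def2-SVP in the gas phase and every barrier as measured from the separated molecules. The bill opens with 11.4 kcal/mol of electronic energy to distort partner A into its transition-state shape at B3LYP-D3(BJ)/def2-SVP in the gas phase. It continues with 16.9 kcal/mol of electronic energy to distort partner B into its transition-state shape at B3LYP-D3(BJ)/def2-SVP in the gas phase. Against those costs stands an electronic interaction energy of -24.5 kcal/mol between the two distorted partners at the transition state at B3LYP-D3(BJ)/def2-SVP in the gas phase.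

I step back to the whole reaction. Between its two ends the calculation has a reaction energy of -33.1 kcal/mol at ωB97M-V/def2-TZVP//B3LYP-D3(BJ)/def2-SVP in the gas phase, in electronic energy, between the separate, relaxed molecules of the two sides.

One question remains: how high is the barrier? Keeping the structures of the saddle point and of the minima on both sides as B3LYP-D3(BJ)/def2-SVP gave them, the barrier in electronic energy above the separated molecules in the gas phase is 3.7 kcal/mol at B3LYP-D3(BJ)/def2-SVP, 9.8 kcal/mol at B3LYP-D3(BJ)/def2-TZVP, 9.1 kcal/mol at M06-2X/def2-TZVP, 8.3 kcal/mol at ωB97X-D/6-311+G(d,p) and 8.2 kcal/mol at ωB97M-V/def2-TZVP. The blind forecast of 13.5 kcal/mol for the barrier in electronic energy above the separated molecules at ωB97M-V/def2-TZVP//B3LYP-D3(BJ)/def2-SVP in the gas phase lies 5.3 kcal/mol over the calculated value.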